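`CO/[CH:7]=[CH:4]/[CH:3]=[CH2:6].N#C/[CH:5]=[CH:1]/C#N`

Before any energy is trusted, what has to happen to the atoms? Two bonds must be made: C6-C5 forms and C7-C1 forms. No bond is broken outright. Inside the methoxy diene `CO/[CH:7]=[CH:4]/[CH:3]=[CH2:6]`, C6-C3 drops to a single bond, C4-C7 drops to a single bond, and C3-C4 rises to a double bond. In the dinitrile `N#C/[CH:5]=[CH:1]/C#N`, C5-C1 drops to a single bond. C7 bears the methoxy group; C5 and C1 each bear a cyano group. The drawn product `CO[C@H]1C=CC[C@H](C#N)[C@H]1C#N` is a cyclohexene with all three groups on neighbouring ring carbons. At the saddle point the reacting atoms form a ring of six atoms.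

What must be fixed before a barrier can be quoted at all? A convention is needed: the level is B3LYP-D3(BJ)/def2-SVP in the gas phase and the energies are given in electronic energy, unless something else is named; a barrier is counted from the separated molecules. All structures, the saddle point and the minima on both sides, were optimised at that level; every other level named below is a single point on them.

How high is the climb at the geometry's own level, and where does the product lie? The optimised structures yield an 8.4 kcal/mol barrier in electronic energy above the separated molecules at B3LYP-D3(BJ)/def2-SVP in the gas phase. For the whole step the computation gives a reaction energy in electronic energy between the separate, relaxed molecules of the two sides at B3LYP-D3(BJ)/def2-SVP in the gas phase that comes to -38.2 kcal/mol.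

How firmly does that number stand once the level is exchanged? Take the nearest relative of the starting level as the opening test. There the result is a 7.7 kcal/mol barrier in electronic energy above the separated molecules at B3LYP-D3(BJ)/6-31G(d)//B3LYP-D3(BJ)/def2-SVP in the gas phase. As for the shift, set against B3LYP-D3(BJ)/def2-SVP, B3LYP-D3(BJ)/6-31G(d)//B3LYP-D3(BJ)/def2-SVP moves the barrier, counted from the separated molecules, by 0.7 kcal/mol, which counts as about the same, both in electronic energy in the gas phase.

What does the next family of levels say? Its first entry is a 10.4 kcal/mol barrier in electronic energy above the separated molecules at M06-2X/6-31G(d)//B3LYP-D3(BJ)/def2-SVP in the gas phase. In terms of the shift, set against B3LYP-D3(BJ)/def2-SVP, M06-2X/6-31G(d)//B3LYP-D3(BJ)/def2-SVP raises the barrier, counted from the separated molecules, by 2.0 kcal/mol, both in electronic energy in the gas phase. Its second entry is a 13.5 kcal/mol barrier in electronic energy above the separated molecules at M06-2X/def2-TZVP//B3LYP-D3(BJ)/def2-SVP in the gas phase. Here set against B3LYP-D3(BJ)/def2-SVP, M06-2X/def2-TZVP//B3LYP-D3(BJ)/def2-SVP raises the barrier, counted from the separated molecules, by 5.1 kcal/mol, both in electronic energy in the gas phase. The product side at this level shows a reaction energy in electronic energy between the separate, relaxed molecules of the two sides at M06-2X/def2-TZVP//B3LYP-D3(BJ)/def2-SVP in the gas phase that comes to -40.5 kcal/mol.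

And the remaining family? One single point delivers an 11.7 kcal/mol barrier in electronic energy above the separated molecules at ωB97X-D/def2-SVP//B3LYP-D3(BJ)/def2-SVP in the gas phase. For this one, set against B3LYP-D3(BJ)/def2-SVP, ωB97X-D/def2-SVP//B3LYP-D3(BJ)/def2-SVP raises the barrier, counted from the separated molecules, by 3.3 kcal/mol, both in electronic energy in the gas phase. The other single point delivers a 13.5 kcal/mol barrier in electronic energy above the separated molecules at ωB97X-D/6-311+G(d,p)//B3LYP-D3(BJ)/def2-SVP in the gas phase. For the shift, set against B3LYP-D3(BJ)/def2-SVP, ωB97X-D/6-311+G(d,p)//B3LYP-D3(BJ)/def2-SVP raises the barrier, counted from the separated molecules, by 5.0 kcal/mol, both in electronic energy in the gas phase.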